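In `CC(C)(C)[N+:2](=[CH2:8])[O-:5]` the nitrogen N2 carries a tert-butyl group, a formal positive charge, a double bond to the unsubstituted methylene carbon C8 and a single bond to the negatively charged oxygen O5. Its partner `Cl[C:9]#[CH:6]` is an alkyne whose carbon C9 bears chlorine and whose carbon C6 bears hydrogen. The product `CC(C)(C)[N:2]1[CH2:8][CH:6]=[C:9](Cl)[O:5]1` is a ring built from N2, C8, C6, C9 and O5. To reach it, C8-C6 forms and O5-C9 forms. As drawn, C8-N2 drops to a single bond, and C6-C9 goes from triple to double. The chlorine ends up on the ring carbon next to oxygen, and the tert-butyl group stays on nitrogen. At the transition state the reacting atoms form a ring of five atoms.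

How high is this saddle point above the two molecules, and how does the answer depend on the kind of energy in which it is quoted? One stationary point can carry several numbers, each correct within its own convention, and the convention has to be fixed beforehand. Throughout, the level is ωB97M-V/def2-TZVP//B3LYP-D3(BJ)/def2-SVP in the gas phase and the energies are given in electronic energy, unless something else is named; a barrier is counted from the separated molecules. For this cycloaddition the calculation finds a barrier of 11.8 kcal/mol in electronic energy above the separated molecules at ωB97M-V/def2-TZVP//B3LYP-D3(BJ)/def2-SVP in the gas phase.

The next kind of energy includes the vibrations. Zero-point energy is the vibrational energy that a molecule keeps even in its lowest quantum state, summed over all its normal modes. For the present step, going from electronic energy to electronic energy with zero-point energy at B3LYP-D3(BJ)/def2-SVP in the gas phase moves the barrier, counted from the separated molecules, by 1.0 kcal/mol, which counts as about the same. The corresponding value is a barrier of 12.8 kcal/mol in electronic energy with zero-point energy above the separated molecules at ωB97M-V/def2-TZVP//B3LYP-D3(BJ)/def2-SVP in the gas phase. With the thermal terms included, going from electronic energy to enthalpy at B3LYP-D3(BJ)/def2-SVP in the gas phase moves the barrier, counted from the separated molecules, by 0.3 kcal/mol, which counts as about the same. The computed result is then a barrier of 12.2 kcal/mol in enthalpy above the separated molecules at ωB97M-V/def2-TZVP//B3LYP-D3(BJ)/def2-SVP in the gas phase.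

What happens on passing to free energy, where two molecules become one species? Here going from electronic energy to free energy (harmonic, 1 atm) at B3LYP-D3(BJ)/def2-SVP in the gas phase raises the barrier, counted from the separated molecules, by 12.0 kcal/mol. The saddle point then stands at a barrier of 23.8 kcal/mol in free energy (harmonic, 1 atm) above the separated molecules at ωB97M-V/def2-TZVP//B3LYP-D3(BJ)/def2-SVP in the gas phase.

Two further choices remain within the free energy itself. One concerns the treatment of the low vibrational modes: going from electronic energy to free energy (low modes after Grimme, 1 atm) at B3LYP-D3(BJ)/def2-SVP in the gas phase raises the barrier, counted from the separated molecules, by 12.4 kcal/mol. This correction leads to a barrier of 24.2 kcal/mol in free energy (low modes after Grimme, 1 atm) above the separated molecules at ωB97M-V/def2-TZVP//B3LYP-D3(BJ)/def2-SVP in the gas phase. The other choice is the standard state. With harmonic modes throughout, the change of standard state yields a barrier of 21.9 kcal/mol in free energy (harmonic, 1 M) above the separated molecules at ωB97M-V/def2-TZVP//B3LYP-D3(BJ)/def2-SVP in the gas phase. With both choices applied, the calculation arrives at a barrier of 22.3 kcal/mol in free energy (low modes after Grimme, 1 M) above the separated molecules at ωB97M-V/def2-TZVP//B3LYP-D3(BJ)/def2-SVP in the gas phase.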